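`C[C:7]#[N+:9][CH-:1][C:3](C#N)=[C:5](C)[CH3:8]`

A methyl group on the nitrile carbon C7, a cyano group on C3, and a methyl group on C5 beside the methyl carbon C8 are what the drawing places on and next to the reacting atoms: `C[C:7]#[N+:9][CH-:1][C:3](C#N)=[C:5](C)[CH3:8]>>C/[CH:7]=[N:9]/[CH:1]=[C:3](/C#N)[C:5](C)=[CH2:8]`. The reactant `C[C:7]#[N+:9][CH-:1][C:3](C#N)=[C:5](C)[CH3:8]` is the ylide. Its nitrile nitrogen N9 bears the formal positive charge and is triply bonded to C7, while C1, joined to N9, bears one hydrogen and the formal negative charge. C1 is bonded to C3, and C3 is doubly bonded to C5. H8 stands on C8. The step drawn here, read from left to right, is a [1,6] shift of hydrogen from a methyl group, cis to the dipole on the far carbon of the vinyl group, to the nitrile carbon of a C-vinyl nitrile ylide, giving a 2-azatriene. The H8-C8 bond breaks and the H8-C7 bond forms. C8-C5 rises to a double bond, C3-C1 rises to a double bond, and C5-C3 drops to a single bond. In the product `[CH2:8]=[C:5](C)/[C:3](C#N)=[CH:1]\[N:9]=[CH:7]\C`, which carries no formal charge, C7 bears the former H8 and its methyl group and is doubly bonded to N9, and C8 is a methylene end bearing two hydrogens. Gas phase, electronic energies, barriers from the reactant at its lowest located minimum; the geometries come from B3LYP-D3(BJ)/def2-SVP. This step's barrier reads 13.7 kcal/mol at B3LYP/def2-SVP and 12.1 kcal/mol at B3LYP-D3(BJ)/def2-SVP, a move by -1.6 kcal/mol. Computed alike, 166 steps of its class show a median move of -1.9 kcal/mol; the middle eight tenths reach from -3.2 kcal/mol to -0.7 kcal/mol: this step lies inside that span. A next step of this class computed alike: its barrier at B3LYP/def2-SVP plus the class's median, give or take 1.3 kcal/mol, is what to expect at B3LYP-D3(BJ)/def2-SVP: it held in eight of ten or more of these steps. With no median added, this step's two barriers, 13.7 kcal/mol and 12.1 kcal/mol, are 1.6 kcal/mol apart; counting the median in, the sum is 11.8 kcal/mol, the distance 0.3 kcal/mol: within the allowance. The 166 steps counted include this step.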